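`C[C:8]1=[CH:2][CH:1]=[CH:5]C1.c1coc(C[CH:3]=[O:4])n1`

What does exchanging the methyl group on C8 for a methoxy group do to the barrier and to the transition state of this reaction?

Both reactions share the same aldehyde, `[O:4]=[CH:3]Cc1ncco1`, with its oxazole ring and the methylene link to C3, and both share the five-membered carbon ring of the diene. The labelled reaction of the methyl member is `C[C:8]1=[CH:2][CH:1]=[CH:5]C1.c1coc(C[CH:3]=[O:4])n1>>C[C@:8]12C[C@H:5]([CH:1]=[CH:2]1)[O:4][C@@H:3]2Cc1ncco1`. The methoxy member starts from `CO[C:8]1=[CH:2][CH:1]=[CH:5]C1` and carries the same labels. In each reaction two bonds form, C8-C3 and C5-O4. C3-O4 drops to a single bond, C8-C2 and C1-C5 drop to single bonds, and C2-C1 rises to a double bond. At the transition state the reacting atoms form a ring of six atoms, and the shape is endo in both members.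

The one change sits directly on C8, an atom that gains a bond. In the methyl member a carbon is bonded to C8; in the methoxy member an oxygen is bonded to C8, and that oxygen carries a methyl group. In both products C8 is bonded to the group, C2, C3 and the ring methylene carbon.

Three questions are open. How high is the barrier in each member? What happens at C8, at its partner C3 and at the atoms of C5-O4 in the transition state? Where does each reaction end?

What follows is electronic energy at ωB97M-V/def2-TZVP on geometries from B3LYP-D3(BJ)/def2-SVP in the gas phase, with each barrier counted from the separated molecules, wherever nothing else is named. Going from the methyl member to the methoxy member raises the barrier in electronic energy above the separated molecules at ωB97M-V/def2-TZVP//B3LYP-D3(BJ)/def2-SVP in the gas phase by 3.6 kcal/mol, from 16.0 kcal/mol to 19.6 kcal/mol.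

Now the transition states. Bond orders are Wiberg bond orders in the IAO basis and charges are IAO charges, at B3LYP-D3(BJ)/def2-SVP. The new bond at the changed atom is C8-C3, and the atom to look at is C8 itself. What charge does it carry in each member? The charge on C8 at the transition state of the methyl member, 0.01 e, is more negative than that at the transition state of the methoxy member, 0.18 e.

Then the remaining reacting atoms and both new bonds: what are their charges, how far have the bonds come, and how evenly? The two members are about the same in the mean share of their change in bond order that the two forming bonds have made, the charge on C5, the charge on C3, the charge on O4 and the synchronicity, all at the transition state. And where does the saddle point stand on the path? The transition state is central in both members.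

Now the end of the path, the two products against their starting molecules. The reaction energy in electronic energy between the separate, relaxed molecules of the two sides at ωB97M-V/def2-TZVP//B3LYP-D3(BJ)/def2-SVP in the gas phase for the methoxy member, -11.4 kcal/mol, is higher than that for the methyl member, -14.6 kcal/mol.

A second pair of barriers closes the answer: the barrier in electronic energy above the separated molecules at B3LYP-D3(BJ)/def2-SVP in the gas phase for the methoxy member, 15.4 kcal/mol, is higher than that for the methyl member, 12.8 kcal/mol.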